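I start with the bonds in `CCO[C@H:4]1[C:1](=O)[C:5](C)=[C:6]1C>>CCO/[CH:4]=[C:6](/C)[C:5](C)=[C:1]=O`. C1-C4 breaks. C1-C5 rises to a double bond. C6-C4 rises to a double bond. C5-C6 drops to a single bond. One bond breaks and none forms, so the ring becomes an open chain. I check that against the drawing. The four-membered ring on the left holds C4, C1, C5 and C6. C4 carries the ethoxy group, C1 carries the carbonyl oxygen, and C5 and C6 carry a methyl group each. On the right, the chain runs from C4 through C6 and C5 to C1, and the oxygen stays on C1. The structures are settled.

The step drawn here, read from left to right, is an electrocyclic ring opening of a cyclobutenone to a vinylketene.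

Now I need energies. The saddle point and the minima on both sides were optimised at B3LYP-D3(BJ)/def2-SVP. I keep those structures, and every other level is a single point on them. How high is the saddle point above the ring? How far does that number differ from level to level? Where does the open chain stand against the ring? The level is B3LYP-D3(BJ)/def2-SVP in the gas phase and the energies are given in electronic energy, unless something else is named; a barrier is counted from the reactant at its lowest located minimum.

I take the geometry's own level as my starting point. The calculation gives a 35.8 kcal/mol barrier in electronic energy above the reactant at its lowest located minimum at B3LYP-D3(BJ)/def2-SVP in the gas phase. I hold the structures and change the level. Now I have a 35.9 kcal/mol barrier in electronic energy above the reactant at its lowest located minimum at B3LYP/def2-SVP//B3LYP-D3(BJ)/def2-SVP in the gas phase. I move on to another name and note a 38.7 kcal/mol barrier in electronic energy above the reactant at its lowest located minimum at PBE0-D3(BJ)/def2-SVP//B3LYP-D3(BJ)/def2-SVP in the gas phase. I keep that name, change the basis set, and get a 37.1 kcal/mol barrier in electronic energy above the reactant at its lowest located minimum at PBE0-D3(BJ)/def2-TZVP//B3LYP-D3(BJ)/def2-SVP in the gas phase. Two further levels are left. One yields a 38.8 kcal/mol barrier in electronic energy above the reactant at its lowest located minimum at ωB97M-V/def2-TZVP//B3LYP-D3(BJ)/def2-SVP in the gas phase. The other yields a 39.8 kcal/mol barrier in electronic energy above the reactant at its lowest located minimum at ωB97X-D/6-311+G(d,p)//B3LYP-D3(BJ)/def2-SVP in the gas phase.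

Now the two ends of the step, the ring and the open chain. I take them in the same sequence. The geometry's own level gives a 1.2 kcal/mol reaction energy in electronic energy between the separate, relaxed molecules of the two sides at B3LYP-D3(BJ)/def2-SVP in the gas phase. Beside it I write a 1.9 kcal/mol reaction energy in electronic energy between the separate, relaxed molecules of the two sides at B3LYP/def2-SVP//B3LYP-D3(BJ)/def2-SVP in the gas phase. The next pair consists of a 6.0 kcal/mol reaction energy in electronic energy between the separate, relaxed molecules of the two sides at PBE0-D3(BJ)/def2-SVP//B3LYP-D3(BJ)/def2-SVP in the gas phase and a 5.1 kcal/mol reaction energy in electronic energy between the separate, relaxed molecules of the two sides at PBE0-D3(BJ)/def2-TZVP//B3LYP-D3(BJ)/def2-SVP in the gas phase. The final pair consists of a 3.9 kcal/mol reaction energy in electronic energy between the separate, relaxed molecules of the two sides at ωB97M-V/def2-TZVP//B3LYP-D3(BJ)/def2-SVP in the gas phase and a 5.6 kcal/mol reaction energy in electronic energy between the separate, relaxed molecules of the two sides at ωB97X-D/6-311+G(d,p)//B3LYP-D3(BJ)/def2-SVP in the gas phase.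

I go back to the saddle point and write down each shift against the geometry's own level. The dispersion term gets the opening line: at B3LYP-D3(BJ)/def2-SVP, in electronic energy, the D3(BJ) dispersion term moves the barrier, counted from the reactant at its lowest located minimum, by 0.1 kcal/mol, which counts as about the same. I turn to the next name. In electronic energy in the gas phase, the change from B3LYP-D3(BJ)/def2-SVP to PBE0-D3(BJ)/def2-SVP//B3LYP-D3(BJ)/def2-SVP raises the barrier, counted from the reactant at its lowest located minimum, by 2.9 kcal/mol. With the basis set changed, in electronic energy in the gas phase, the change from B3LYP-D3(BJ)/def2-SVP to PBE0-D3(BJ)/def2-TZVP//B3LYP-D3(BJ)/def2-SVP raises the barrier, counted from the reactant at its lowest located minimum, by 1.4 kcal/mol. Then I take the two remaining levels in turn. In electronic energy in the gas phase, the change from B3LYP-D3(BJ)/def2-SVP to ωB97M-V/def2-TZVP//B3LYP-D3(BJ)/def2-SVP raises the barrier, counted from the reactant at its lowest located minimum, by 3.1 kcal/mol. Finally, in electronic energy in the gas phase, the change from B3LYP-D3(BJ)/def2-SVP to ωB97X-D/6-311+G(d,p)//B3LYP-D3(BJ)/def2-SVP raises the barrier, counted from the reactant at its lowest located minimum, by 4.1 kcal/mol.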